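I start with what is drawn. The reactant is `[CH2:4]=[CH:9][C@H:6]([O:1][C:7]#[N:3])c1cccnc1`. C6 carries three things: a pyridyl ring, the vinyl group C9 and C4, and the oxygen O1 of a cyanate group. O1 is joined to C7, and C7 is joined to N3. C4 is an unsubstituted methylene end. The product is `O=C=NC/C=C\c1cccnc1`.

I commit to the bond changes. O1-C6 breaks. N3-C4 forms. C6-C9 rises to a double bond. C9-C4 drops to a single bond. C7-O1 rises to a double bond, C7-N3 drops to a double bond, and the cyanate becomes an isocyanate. At the transition state the reacting atoms form a ring of six atoms.

Now the height, from the structures alone. The forecaster reasoned that the cyanate oxygen would leave readily and that the cyano nitrogen would attack willingly. It reasoned that the pyridyl ring on C6 should steady the positive character growing there. The forecaster expected no penalty at the bare methylene end. The forecaster thought the barrier should lie below that of a plain hydrocarbon shift. For the energy of reaction, the forecaster argued that the isocyanate would be the more stable isomer, and that the new conjugation of alkene and pyridyl ring should add to the drop.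

I need a convention before any energy: the level is ωB97M-V/def2-TZVP//B3LYP-D3(BJ)/def2-SVP in the gas phase and the energies are given in electronic energy, unless something else is named; a barrier is counted from the reactant at its lowest located minimum. The saddle point then stands as a barrier of 17.9 kcal/mol in electronic energy above the reactant at its lowest located minimum at ωB97M-V/def2-TZVP//B3LYP-D3(BJ)/def2-SVP in the gas phase. On the height: the blind forecast of 22.0 kcal/mol for the barrier in electronic energy above the reactant at its lowest located minimum at ωB97M-V/def2-TZVP//B3LYP-D3(BJ)/def2-SVP in the gas phase was 4.1 kcal/mol too high. For the two sides of the reaction I find a -27.3 kcal/mol reaction energy in electronic energy between the separate, relaxed molecules of the two sides at ωB97M-V/def2-TZVP//B3LYP-D3(BJ)/def2-SVP in the gas phase. The blind forecast of -28.0 kcal/mol for the reaction energy in electronic energy between the separate, relaxed molecules of the two sides at ωB97M-V/def2-TZVP//B3LYP-D3(BJ)/def2-SVP in the gas phase was 0.7 kcal/mol too low, which counts as a hit.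

Next I change the kind of energy, one step at a time. Adding zero-point energy leaves a barrier of 16.9 kcal/mol in electronic energy with zero-point energy above the reactant at its lowest located minimum at ωB97M-V/def2-TZVP//B3LYP-D3(BJ)/def2-SVP in the gas phase. The thermal terms bring a barrier of 16.6 kcal/mol in enthalpy above the reactant at its lowest located minimum at ωB97M-V/def2-TZVP//B3LYP-D3(BJ)/def2-SVP in the gas phase. With entropy included I have a barrier of 17.5 kcal/mol in free energy (harmonic, 1 atm) above the reactant at its lowest located minimum at ωB97M-V/def2-TZVP//B3LYP-D3(BJ)/def2-SVP in the gas phase. The treatment after Grimme places each vibration's entropy between that of a harmonic oscillator and that of a free rotor, closer to the rotor the softer the vibration, while zero-point energy and enthalpy stay harmonic. With it the calculation yields a barrier of 17.4 kcal/mol in free energy (low modes after Grimme, 1 atm) above the reactant at its lowest located minimum at ωB97M-V/def2-TZVP//B3LYP-D3(BJ)/def2-SVP in the gas phase. Changing the standard state of the harmonic value gives a barrier of 17.5 kcal/mol in free energy (harmonic, 1 M) above the reactant at its lowest located minimum at ωB97M-V/def2-TZVP//B3LYP-D3(BJ)/def2-SVP in the gas phase.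

Then the level, on fixed geometries: keeping the structures of the saddle point and of the minima on both sides as B3LYP-D3(BJ)/def2-SVP gave them, the barrier in electronic energy above the reactant at its lowest located minimum in the gas phase is 12.3 kcal/mol at B3LYP-D3(BJ)/def2-SVP, 10.9 kcal/mol at B3LYP-D3(BJ)/6-31G(d), 13.9 kcal/mol at PBE0-D3(BJ)/def2-TZVP, 16.7 kcal/mol at ωB97X-D/6-311+G(d,p) and 17.9 kcal/mol at ωB97M-V/def2-TZVP.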